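`C[N+:4]([C-:9](F)[CH:1]=[CH2:2])=[CH2:7]>>C[N:4]1[C:9](F)=[CH:1][CH2:2][CH2:7]1`

`C[N+:4]([C-:9](Cl)[CH:1]=[CH2:2])=[CH2:7]>>C[N:4]1[C:9](Cl)=[CH:1][CH2:2][CH2:7]1`

As drawn, from left to right, either reaction is a 1,5-electrocyclisation of a C-vinyl azomethine ylide.

Same in both: a methyl group on N4, a methylene end C7 doubly bonded to N4, and a vinyl arm C1 and C2 on C9, with a formal plus on N4 and a formal minus on C9. Each reactant is an open chain of five atoms: C2, C1, C9, N4, C7. In both reactions C7-C2 forms, joining the two ends of that chain. N4-C7 drops to a single bond, C1-C2 drops to a single bond, and C9-C1 rises to a double bond. No bond breaks. The one group that changes is the halogen on C9: fluorine in the fluoro member, chlorine in the chloro member. C9 is no end of the new bond; it stands one atom away from each end, with C1 between it and C2, and N4 between it and C7. Each product is a neutral five-membered ring. It carries the methyl group on N4 and the halogen on C9.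

At 1.0 kcal/mol or less a gap counts as too close to call; the two barriers have the same kind of zero: the reactant at its lowest located minimum; both levels use one set of geometries, optimised at B3LYP-D3(BJ)/def2-SVP; all barriers here are electronic energies in the gas phase. The barriers at B3LYP-D3(BJ)/def2-SVP are 10.3 kcal/mol for the fluoro member and 12.1 kcal/mol for the chloro member; the fluoro member's is the lower by 1.8 kcal/mol. At ωB97M-V/def2-TZVP the barrier is 8.3 kcal/mol for the fluoro member and 10.2 kcal/mol for the chloro member; the fluoro member's is the lower by 1.9 kcal/mol. The barriers move by -2.0 kcal/mol for the fluoro member and by -1.9 kcal/mol for the chloro member between B3LYP-D3(BJ)/def2-SVP and ωB97M-V/def2-TZVP; taken as the chloro member's barrier less the fluoro member's, the gap is +1.8 kcal/mol at B3LYP-D3(BJ)/def2-SVP and +1.9 kcal/mol at ωB97M-V/def2-TZVP, a move of 0.1 kcal/mol. Among 123 counted pairs that 79 reactions of the class form, the same change of level moves a barrier by 0.8 kcal/mol in the median and a pair's gap by 0.3 kcal/mol, sizes without sign; eight of ten gaps move by 1.1 kcal/mol or less; the order that is called at B3LYP-D3(BJ)/def2-SVP, in 61 pairs, stands at ωB97M-V/def2-TZVP in 50, is turned round in none and is too close to call in 11; this pair is among those counted. Turning to a further pair of the class, what the gap is at B3LYP-D3(BJ)/def2-SVP serves as the estimate at ωB97M-V/def2-TZVP, and eight of ten stay within 1.1 kcal/mol of that; a single barrier is another matter: its median move, 0.8 kcal/mol, is at least twice the gap's, 0.3 kcal/mol; what is counted is what the change of level does to a pair's gap, not the error of either level. This pair's gap moves by 0.1 kcal/mol, within the allowance of 1.1 kcal/mol; the pair's order holds: the fluoro member has the lower barrier at B3LYP-D3(BJ)/def2-SVP and at ωB97M-V/def2-TZVP.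

How often such an estimate holds was counted on some computed cases of the class; for further cases it may hold less often.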